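In `CN(C)C(=O)c1cc[c:1]([N:4]=[N+:8]=[N-:2])[n:6]c1>>CN(C)C(=O)c1cc[c:1]2[n:4][n:8][n:2][n:6]2c1`, the bond that has to be made is N6-N2, and none has to be broken. As drawn, from left to right, this step is an azide-tetrazole ring closure. The reactant is a pyridine. Its ring nitrogen N6 carries no substituent and stands next to C1, the ring carbon that bears the azide chain. In that chain N4 is bonded to C1, N8 is the central atom with a formal positive charge, and N2 is the terminal atom with a formal negative charge, bonded to N8 alone. The other ring neighbour of N6 is a carbon bearing hydrogen, and that carbon is joined to the ring carbon with the dimethylamide group, which stands para to C1. The product is a bicycle with no formal charges: a five-membered ring of one carbon and four nitrogens, fused to a six-membered ring of five carbons and one nitrogen. C1 and N6 are the two atoms that the rings share, and N6 has three neighbours there: two carbons and N2. N2 lies between N8 and N6. C1-N4, drawn single in the reactant, gains double-bond character as a bond of the new ring.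

One set of geometries, optimised at B3LYP-D3(BJ)/def2-SVP, serves both levels; by reaction energy is meant the difference between the reactant and the product, each at its lowest located minimum; electronic energies in the gas phase are used throughout. This step's reaction energy is 2.8 kcal/mol at B3LYP/def2-SVP and 2.0 kcal/mol at B3LYP-D3(BJ)/def2-SVP; that is a shift of -0.8 kcal/mol. Over 401 counted steps of this class, the shift has a median of -0.8 kcal/mol, eight of ten from -1.2 kcal/mol to -0.3 kcal/mol; among those counted, this step lies inside that span. For a further step of this class, its reaction energy at B3LYP/def2-SVP less 0.8 kcal/mol stands for the one at B3LYP-D3(BJ)/def2-SVP, with a margin of 0.5 kcal/mol, as far as that span reaches from the median; the margin is on the shift between the two levels alone, not on how accurate either level is. Worked on this step, 2.8 kcal/mol less 0.8 kcal/mol makes 2.0 kcal/mol: the value at B3LYP-D3(BJ)/def2-SVP, to the tenth. B3LYP-D3(BJ)/def2-SVP puts this step's reaction energy too high: on the same geometries ωB97M-V/def2-TZVP gives -3.7 kcal/mol. In electronic energy the step is therefore downhill, not uphill.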